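Which bonds change in `[H]/[O+:4]=[C-:6]\[C:5](C)(N)[CH:8]=C=C>>C=C=[CH:8]/[C:6]([OH:4])=[C:5](\C)N`, and what does the barrier of this step come to in two kinds of calculation? The bond C6-C8 has to be made and the bond C5-C8 has to be broken. A carbon-carbon bond forms, a carbon-carbon bond breaks, a carbon-carbon single bond becomes a double bond and a carbon-oxygen double bond becomes a single bond: this step and the other members of its class, steps that start from one molecule, taken from a public data set and computed anew, share this pattern of bonds. The sorting looks at the changing bonds and at which of them share an atom, at nothing beyond in the molecule; the members hold up to 10 non-hydrogen atoms.

In the reactant, C5 is a saturated carbon with four substituents: a methyl group, an amino group, C6 and C8. C6 has two neighbours, C5 and O4; it is drawn with a formal negative charge and a double bond to O4, which bears one hydrogen and a formal positive charge. C8 carries one hydrogen and is one end of an allene chain of three carbons, whose other end is a methylene group. The allenyl group leaves C5 for C6, attached through C8 on both sides of the step. At the saddle point, three of the four labelled atoms form a ring and the fourth lies outside it. C6-O4 drops to a single bond and C6-C5 rises to a double bond. In the product both formal charges are gone: O4 is a hydroxyl oxygen on C6, C6 also bears the allenyl group, and C5, at the other end of the new double bond, bears the methyl and amino groups.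

Counted from the minimum at the reactant end of the path: electronic energies, gas phase, geometries from B3LYP-D3(BJ)/def2-SVP throughout. This step's barrier reads 22.6 kcal/mol at B3LYP/def2-SVP and 23.2 kcal/mol at B3LYP-D3(BJ)/def2-SVP, a move by +0.6 kcal/mol. The class's own record, 62 steps computed alike: a median move of +0.1 kcal/mol, eight of ten from -0.1 kcal/mol to +0.5 kcal/mol: this step lies over the upper end of that span. A small median move, +0.1 kcal/mol: the allowance is what to mind; for a next step of this class computed alike, add the class's median to its barrier at B3LYP/def2-SVP and allow 0.4 kcal/mol either way for the barrier at B3LYP-D3(BJ)/def2-SVP: it held in eight of ten or more of these steps. If nothing is added, this step's barrier at B3LYP/def2-SVP is 0.6 kcal/mol off the one at B3LYP-D3(BJ)/def2-SVP; once the median is added the distance is 0.5 kcal/mol (the sum: 22.7 kcal/mol): outside the allowance. This step is itself among the 62 steps counted.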